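Bonds to make and break, read off `Fc1c(F)c(F)c([C:7]#[CH:1])c(F)c1F.C[S:2][OH:6]>>C[S@:2](/[CH:1]=[CH:7]/c1c(F)c(F)c(F)c(F)c1F)=[O:6]`: H6 moves from O6 to C7, breaking O6-H6 and forming C7-H6, and S2 bonds to C1, forming C1-S2. Now the two partners, one at a time. The first is a terminal alkyne with a polyfluorinated benzene ring on it. C1 is the end carbon of the triple bond and carries one hydrogen. C7 is the inner carbon and carries the ring, with no hydrogen of its own. The ring has six carbons and five fluorine atoms: the ring carbon joined to C7 has no fluorine, the two ring carbons next to it each carry one, and so do the other three. The second partner is methanesulfenic acid. Its sulfur, S2, carries a methyl group and O6, and O6 carries H6 as its only other neighbour. The product is a vinyl sulfoxide. The C7-C1 triple bond of the alkyne is drawn there as a double bond, with the sulfur on C1 and the former H6 on C7, and the sulfur and the ring stand on opposite sides of that double bond. The sulfur-oxygen bond, drawn single in the acid, is drawn double in the sulfoxide, and the sulfur is now a stereocentre.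

For this reaction's class there is a card (a summary in numbers, counted over reactions of one class), made from 43 reactions that we computed ourselves; as drawn, each is a syn addition of a sulfenic acid to an alkyne over five centres, giving the vinyl sulfoxide; these reactions all pair a terminal alkyne with methanesulfenic acid or another sulfenic acid; of each the card counts the path that forms the new stereogenic double bond in the (E) form. From one of the card's reactions to the next the group on the triple bond and the group on the sulfur of a sulfenic acid change; nothing else that is drawn differs among them. The setting: electronic energy, ωB97M-V/def2-TZVP//B3LYP-D3(BJ)/def2-SVP, the gas phase; a barrier is measured from the separated molecules. The barriers on the card centre on a median of 14.5 kcal/mol and, for eight of ten, stay between 9.9 kcal/mol and 17.8 kcal/mol. For a member left out, the estimate by the others' median lies 2.6 kcal/mol from its calculated barrier on the mean; it comes within two kcal/mol for 42% of the members. Left out in its turn, this reaction is given 14.6 kcal/mol. Computed, this reaction's barrier comes to 11.3 kcal/mol. Against the card's middle eight tenths this barrier lies inside the span. The estimate stands 3.3 kcal/mol too high, which is larger than the 2.6 kcal/mol that the card errs by on the mean. At the saddle point, for C7-H6 the card's middle eight tenths run from 1.41 Å to 1.57 Å, the card's estimate is 1.49 Å, the calculated length 1.58 Å; for C1-S2 the card's middle eight tenths run from 2.28 Å to 2.38 Å, the card's estimate is 2.33 Å, the calculated length 2.31 Å; for O6-H6 the card's middle eight tenths run from 1.09 Å to 1.19 Å, the card's estimate is 1.14 Å, the calculated length 1.09 Å.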